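As drawn in `O[CH3:9].C[C-:5]=[N+:7]=[CH2:6]>>C/[C:5](=[N:7]/[CH3:6])[CH2:9]O`, C9 carries a hydroxyl group and the hydrogen H9, C5 carries a methyl group, and C6 is a bare methylene end. The steps classed with this one are steps that start from two molecules, taken from a public data set and computed anew; they share one pattern of bonds with it: a carbon-carbon bond forms, a carbon-hydrogen bond forms, a carbon-hydrogen bond breaks and a carbon-nitrogen double bond becomes a single bond. In the steps of one class the same bonds change and the same ones share an atom; the members have at most 10 non-hydrogen atoms. One partner is methanol, `[CH3:9]O`: a single carbon, C9, bonded to the hydroxyl oxygen and three hydrogens, and H9 is the one of the three that takes part. The other partner, `[CH2:6]=[N+:7]=[C-:5]C`, is an open chain in which C5, N7 and C6 stand in a row, linked by two double bonds. C5 has no hydrogen and has a formal negative charge, N7 has a formal positive charge, and the molecule as a whole is neutral. Two bonds form and one breaks. C9-C5 forms, joining the methanol carbon to the negatively charged end of the chain. C6-H9 forms and C9-H9 breaks in the same step, which hands H9 from the methanol carbon to the methylene end. C6-N7 drops to a single bond. The product is the imine `[CH3:6]/[N:7]=[C:5](/C)[CH2:9]O`: C5 now bears a hydroxymethyl group next to its methyl group, C6 has become a methyl group on N7, and both formal charges are gone. Counted from the separated molecules: electronic energies, gas phase, geometries from B3LYP-D3(BJ)/def2-SVP throughout. Between B3LYP/def2-SVP and B3LYP-D3(BJ)/def2-SVP this step's barrier moves by -4.3 kcal/mol: from 40.7 kcal/mol to 36.4 kcal/mol. In its class, 78 steps computed alike, the same change comes to -5.6 kcal/mol in the median and to between -7.5 kcal/mol and -4.2 kcal/mol in eight of ten: this step lies inside that span. The barrier at B3LYP-D3(BJ)/def2-SVP of a next step computed alike is estimated by its barrier at B3LYP/def2-SVP with the class's median added, give or take 1.9 kcal/mol: of the steps counted, eight of ten or more bear that out. With nothing added this step's barriers at B3LYP/def2-SVP and at B3LYP-D3(BJ)/def2-SVP lie 4.3 kcal/mol apart; the class's median added gives a sum of 35.1 kcal/mol, 1.3 kcal/mol away: within the allowance. This step belongs to the 78 steps counted.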